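Both paths start from the same pair of molecules, `C[N-:1][N+:5]#[C:6]c1ccc([N+](=O)[O-])cc1` and `[CH:7]#[C:4]Br`, and both end in a five-membered ring holding two adjacent nitrogens. In the first molecule, read the chain N1, N5, C6: N1 carries the methyl group and the negative charge, N5 carries the positive charge and is triply bonded to C6, and C6 bears the nitrophenyl group. The second molecule is a plain alkyne with two different ends: C4 bears the bromine and C7 bears the hydrogen. The two ends of the chain each take one alkyne carbon, and each path makes two new bonds.

The fork is the pairing. The substituted carbon at nitrogen path is drawn as `C[N-:1][N+:5]#[C:6]c1ccc([N+](=O)[O-])cc1.Br[C:4]#[CH:7]>>C[n:1]1[n:5][c:6](-c2ccc([N+](=O)[O-])cc2)[cH:7][c:4]1Br`. Here N1-C4 and C6-C7 are the new bonds, and the product is `C[n:1]1[n:5][c:6](-c2ccc([N+](=O)[O-])cc2)[cH:7][c:4]1Br`, with the bromine on the ring carbon bonded to N1. The substituted carbon at carbon path swaps the pairing, as in `C[N-:1][N+:5]#[C:6]c1ccc([N+](=O)[O-])cc1.Br[C:4]#[CH:7]>>C[n:1]1[n:5][c:6](-c2ccc([N+](=O)[O-])cc2)[c:4](Br)[cH:7]1`. Now N1-C7 and C6-C4 are the new bonds, and the product is `C[n:1]1[cH:7][c:4](Br)[c:6](-c2ccc([N+](=O)[O-])cc2)[n:5]1`, with the bromine on the ring carbon bonded to C6.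

Open questions for later: what do the new bonds look like at each saddle point, what barrier does each path have, and can the two be told apart at all? One note on conventions, needed further down: bond orders are Wiberg bond orders in the IAO basis and charges are IAO charges, at B3LYP-D3(BJ)/def2-SVP.

Take the pairing of C4 with N1. The reacting atoms there form a ring of five atoms, and the optimised structure has C6-C7 at 2.38 Å and N1-C4 at 2.47 Å at the transition state of the substituted carbon at nitrogen path. Now the swapped pairing, where the calculation locates C6-C4 at 2.40 Å and N1-C7 at 2.40 Å at the transition state of the substituted carbon at carbon path.

Next, the heights of these two saddle points. Energies are given in electronic energy at ωB97M-V/def2-TZVP//B3LYP-D3(BJ)/def2-SVP in the gas phase, unless something else is named, and a barrier is counted from the separated molecules. How high does each one stand? The barrier in electronic energy above the separated molecules at ωB97M-V/def2-TZVP//B3LYP-D3(BJ)/def2-SVP in the gas phase on the substituted carbon at carbon path, 6.0 kcal/mol, and that on the substituted carbon at nitrogen path, 6.1 kcal/mol, are about the same. Set side by side, the barrier in electronic energy above the separated molecules at ωB97M-V/def2-TZVP//B3LYP-D3(BJ)/def2-SVP in the gas phase of the substituted carbon at nitrogen path and that of the substituted carbon at carbon path lie 0.1 kcal/mol apart, which counts as about the same. As the verdict on the pair, the substituted carbon at carbon path and the substituted carbon at nitrogen path lie too close to name a winner.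

The two products differ only in where the bromine sits on the ring. What does that come to in energy? The reaction energy in electronic energy between the separate, relaxed molecules of the two sides at ωB97M-V/def2-TZVP//B3LYP-D3(BJ)/def2-SVP in the gas phase on the substituted carbon at nitrogen path, -122.2 kcal/mol, is lower than that on the substituted carbon at carbon path, -120.7 kcal/mol.

Back to the saddle points, one question at a time. Where along the way do they sit? The transition state is early in both paths. Does one new bond run ahead of its partner on either path? C6-C7 and N1-C4 are about equally far along at the transition state of the substituted carbon at nitrogen path, and C6-C4 and N1-C7 are about equally far along at the transition state of the substituted carbon at carbon path. What about the two ends of the chain? The two paths are about the same in the charge on C6 and the charge on N1, all at the transition state.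

That leaves the alkyne carbons, one pairing at a time. The optimised saddle point for the pairing of C4 with N1 shows C7 with a charge of -0.24 e at the transition state of the substituted carbon at nitrogen path and C4 with a charge of -0.17 e. For the swapped pairing, the structure shows C4 with a charge of -0.21 e at the transition state of the substituted carbon at carbon path and C7 with a charge of -0.21 e.

Last, the pair of barriers once more, from the calculation that produced the geometries: the barrier in electronic energy above the separated molecules at B3LYP-D3(BJ)/def2-SVP in the gas phase on the substituted carbon at carbon path, 4.1 kcal/mol, and that on the substituted carbon at nitrogen path, 3.9 kcal/mol, are about the same.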